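Let us start with the molecule on the board, `CC(=O)N/[CH:4]=[CH:2]\[O:1][CH2:3][CH:5]=[CH2:9]`. C4 carries the acetamido group through its nitrogen, and it also carries one hydrogen. C4 is doubly bonded to C2. C2 carries O1, and O1 is bonded to the methylene carbon C3. From C3 the chain goes on to C5 and ends at C9, a terminal methylene doubly bonded to C5. So we have an allyl group on oxygen at one end and an amide nitrogen on C4 at the other, and neither C5 nor C9 bears a substituent. The reactant as drawn has no ring.

Now let us mark what has to happen: `CC(=O)N/[CH:4]=[CH:2]\[O:1][CH2:3][CH:5]=[CH2:9]>>CC(=O)N[C@@H:4]([CH2:9][CH:5]=[CH2:3])[CH:2]=[O:1]`. C4-C9 forms and O1-C3 breaks, one bond made and one bond lost. Around them four other bonds shift: C2-O1 rises to a double bond, C3-C5 rises to a double bond, C4-C2 drops to a single bond and C5-C9 drops to a single bond. C2 ends up as an aldehyde carbon and C3 as the new terminal methylene. C4 ends up with four different groups on it: hydrogen, the amide nitrogen, C2 and C9. If we trace the reacting atoms around, we get O1, C2, C4, C9, C5 and C3, a ring of six atoms at the transition state.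

So where is the fork? Both paths make and break exactly these bonds, from the same reactant to the same product. What separates them is the shape of that ring: a chair on one path, a boat on the other.

What would one expect from the structures alone? The forecaster pictured the acetamido group pointing away from the ring in the chair. It reasoned that the two partial double bonds would be staggered there. The forecaster expected C2 and C5 to eclipse across the ring in the boat. The forecaster expected the acetamido group on C4 to be pushed toward the allyl part in the boat as well. The forecaster argued that the bare allyl part would give no special reason for a boat. The forecaster thought that the nitrogen lone pair would prefer the staggered chair. The forecaster expected that the chair path would have the lower barrier. It judged that the gap would be the usual margin for an acyclic substrate, slightly enlarged by the amide on C4.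

The level is ωB97M-V/def2-TZVP//B3LYP-D3(BJ)/def2-SVP in the gas phase and the energies are given in electronic energy, unless something else is named; a barrier is counted from the reactant at its lowest located minimum. On the order of the two barriers, the blind forecast that the chair path would have the lower barrier holds: the barrier in electronic energy above the reactant at its lowest located minimum at ωB97M-V/def2-TZVP//B3LYP-D3(BJ)/def2-SVP in the gas phase on the boat path, 33.9 kcal/mol, is higher than that on the chair path, 28.6 kcal/mol. The blind forecast of 5.0 kcal/mol for the gap by which the chair path would lie below the other, both barriers taken in electronic energy above the reactant at its lowest located minimum at ωB97M-V/def2-TZVP//B3LYP-D3(BJ)/def2-SVP in the gas phase, came out 0.3 kcal/mol too small, which counts as a hit.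

The chair path is favoured over the boat path, of the paths computed, and the barrier in electronic energy above the reactant at its lowest located minimum at ωB97M-V/def2-TZVP//B3LYP-D3(BJ)/def2-SVP in the gas phase of the boat path lies 5.3 kcal/mol above that of the chair path.

Let us now look inside the two transition states. To read them we need a convention: charges are IAO charges and bond orders are Wiberg bond orders in the IAO basis, at B3LYP-D3(BJ)/def2-SVP. Where do the two saddle points sit on the way from reactant to product? The transition state is central in both paths.

Next we take the breaking bond and the forming bond on each path. O1-C3 is further along than C4-C9 at the chair transition state, and at the boat transition state, C4-C9 is less advanced than O1-C3. Setting the two breaking bonds side by side, the share of its change in bond order that O1-C3 has made at the boat transition state, 66%, is larger than that at the chair transition state, 59%. For the forming bond and the charges on the ring atoms, the two paths are about the same in the share of its change in bond order that C4-C9 has made, the charge on C4, the charge on O1, the charge on C3 and the charge on C9, all at the transition state.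

Both paths end in `C=CC[C@@H](C=O)NC(C)=O`. The reaction energy in electronic energy between the separate, relaxed molecules of the two sides at ωB97M-V/def2-TZVP//B3LYP-D3(BJ)/def2-SVP in the gas phase on the chair path, -18.3 kcal/mol, and that on the boat path, -18.4 kcal/mol, are about the same.

Back to the two barriers, now from the method that optimised the structures: the barrier in electronic energy above the reactant at its lowest located minimum at B3LYP-D3(BJ)/def2-SVP in the gas phase on the boat path, 26.2 kcal/mol, is higher than that on the chair path, 22.2 kcal/mol.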